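Groups first, read straight off the drawing of the step, `C/[CH:3]=[CH:5]/[CH2:2][O:8][C:7](C(Cl)(Cl)Cl)=[NH:9]>>C[C@@H:3]([CH:5]=[CH2:2])[NH:9][C:7](C(Cl)(Cl)Cl)=[O:8]`: a trichloromethyl group sits on C7, right next to both O8 and N9, and a methyl group sits on C3, at the outer end of the alkene. As drawn, from left to right, this step is a [3,3]-sigmatropic rearrangement of an allylic imidate to an amide (the Overman type).

The reactant, `C/[CH:3]=[CH:5]/[CH2:2][O:8][C:7](=[NH:9])C(Cl)(Cl)Cl`, is one open chain. Walking along it from the methyl group: C3 is doubly bonded to C5, and the double bond is drawn trans; C5 is singly bonded to C2, a methylene carbon with two hydrogens; C2 is singly bonded to O8; O8 is singly bonded to C7; and C7 is doubly bonded to N9, which bears one hydrogen. C3 and C5 each carry one hydrogen. C7 carries none: its three neighbours are O8, N9 and the carbon of the trichloromethyl group. So the reacting atoms are C3, C5, C2, O8, C7 and N9, strung in that order, with C3 and N9 at the two ends of the string.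

N9-C3 forms, joining those two ends, and O8-C2 breaks, cutting the string in the middle. C7-O8 rises to a double bond and C2-C5 rises to a double bond. N9-C7 drops to a single bond and C5-C3 drops to a single bond.

What is new in the product, `[CH2:2]=[CH:5][C@H:3](C)[NH:9][C:7](=[O:8])C(Cl)(Cl)Cl`: C3 now bears N9, the methyl group, one hydrogen and a vinyl group built from C5 and C2, four different groups, and it is drawn as a stereocentre. C7 is now an amide carbonyl carbon that keeps its trichloromethyl group, and N9 keeps its hydrogen.

Geometries from B3LYP-D3(BJ)/def2-SVP; on them electronic energies in the gas phase, barriers from the reactant at its lowest located minimum. From M06-2X/def2-TZVP to ωB97M-V/def2-TZVP this step's barrier goes from 34.3 kcal/mol to 32.1 kcal/mol: by -2.2 kcal/mol. Over 85 steps of the class, computed alike, that change has a median of -2.1 kcal/mol; its middle eight tenths run from -3.0 kcal/mol to -1.4 kcal/mol: this step lies inside that span. In eight of ten or more of these steps the class's median, added to the barrier at M06-2X/def2-TZVP, gave the barrier at ωB97M-V/def2-TZVP to within 0.9 kcal/mol: on a next step of the class computed alike allow for that much. For this step too the sum came within the allowance: 32.2 kcal/mol, 0.1 kcal/mol from its barrier at ωB97M-V/def2-TZVP; with nothing added the two barriers lie 2.2 kcal/mol apart; this step is itself among the 85 steps counted.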